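Exam question: follow the reaction `c1ccc([N-:1][N+:3]#[CH:7])cc1.OC[C:9]#[CH:5]>>OC[c:9]1[cH:7][n:3][n:1](-c2ccccc2)[cH:5]1` along its path, from the reactant end onward, and state where the transition state lies, how high the barrier stands and what the reaction energy is.

Two bonds have to be made: C7-C9 and N1-C5. Read off the drawing, C7 is the terminal carbon of the reactant with the phenyl group and carries one hydrogen, N1 bears that phenyl group and the formal negative charge, and N3, between them, bears the formal positive charge. In the reactant with the hydroxymethyl group, C9 bears that group and C5 is the terminal carbon with one hydrogen. No atom has to leave, and no connection between atoms has to be broken outright: N3 stays joined to N1 and to C7, and C9 stays joined to C5. In the drawing of the reactants, C7-N3 and C9-C5 are triple bonds; in the drawing of the product, both are bonds of a ring. That ring holds five atoms, C9, C7, N3, N1 and C5, so the reactant with the phenyl group brings three of them, N1, N3 and C7, and the other reactant brings two, C9 and C5.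

The step drawn here, read from left to right, is a 1,3-dipolar cycloaddition of a nitrile imine to an alkyne.

What remains open is where the transition state lies, how high it stands, and how far C7-C9 and N1-C5 have come there. Two conventions apply. The level is B3LYP-D3(BJ)/def2-SVP in the gas phase, the energies are given in electronic energy and a barrier is counted from the complex of the two partners, unless something else is named. Charges are IAO charges and bond orders are Wiberg bond orders in the IAO basis. The path runs in one stage.

Where does the transition state lie on that path? 21% of the stretch of the path in which the bonds change lies before the transition state. How high does it stand? The calculation finds a 9.6 kcal/mol barrier above the complex of the two partners, in electronic energy at B3LYP-D3(BJ)/def2-SVP in the gas phase. Right beside it stands an 11.7 kcal/mol barrier above the complex of the two partners, in electronic energy at ωB97M-V/def2-TZVP//B3LYP-D3(BJ)/def2-SVP in the gas phase. How far have the two forming bonds come there? At the transition state the two forming bonds stand, on average, at 16% of their change in bond order; under 40% counts as early and over 60% as late, so it is early; the per cent of the stretch measures something else, the place on the way.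

Now take the atom pairs C7 with C9 and N1 with C5, the ones to watch along the stretch. For these pairs, at 26% of the stretch of the path in which the bonds change, the electronic energy at B3LYP-D3(BJ)/def2-SVP in the gas phase is 9.2 kcal/mol above the complex of the two partners, with C7-C9 at 2.22 Å (bond order 0.30), N1-C5 at 2.40 Å (0.23). N1 still carries the phenyl group, and C9 the hydroxymethyl group. Then, for the same pairs, at 98% of that stretch the energy is -77.2 kcal/mol, with C7-C9 at 1.44 Å (bond order 1.24), N1-C5 at 1.45 Å (1.16). The point at 98% of that stretch is not the path's end: its energy stands 26.8 kcal/mol above the minimum at the product end of the path. The step as a whole has a -104.0 kcal/mol reaction energy between the minima at the two ends of the path, in electronic energy at B3LYP-D3(BJ)/def2-SVP in the gas phase.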